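`O=[N+]([O-])c1cccc([C:8]#[N+:2][O-:4])c1.COC(=O)[C:6]#[C:7]C(F)(F)F`

Note to self, start with the ring: at the saddle point the reacting atoms form a ring of five atoms, C8, N2 and O4 from one molecule, C6 and C7 from the other, and every bond that changes lies in it. The reaction as drawn: `O=[N+]([O-])c1cccc([C:8]#[N+:2][O-:4])c1.COC(=O)[C:6]#[C:7]C(F)(F)F>>COC(=O)[c:6]1[c:8](-c2cccc([N+](=O)[O-])c2)[n:2][o:4][c:7]1C(F)(F)F`. The step drawn here, read from left to right, is a 1,3-dipolar cycloaddition of a nitrile oxide to an alkyne.

Take the left-hand molecule. It is a benzene ring with two substituents meta to each other, a nitro group and the nitrile oxide unit. In that unit C8 is bonded to a carbon of the benzene ring, C8-N2 is drawn as a triple bond, and N2-O4 is drawn as a single bond, with the formal positive charge on N2 and the formal negative charge on O4. N2 and O4 carry no further group.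

The right-hand molecule is the alkyne, with C6-C7 as its triple bond. C6 carries a methyl ester group, attached through its carbonyl carbon, and C7 carries a trifluoromethyl group. Neither alkyne carbon bears a hydrogen. The two alkyne carbons carry different groups, so the drawing picks one of two ways of joining the molecules: C8 bonds to C6, and O4 bonds to C7.

Those are the two bonds that form, C8-C6 and O4-C7. No bond breaks in the drawing. C8-N2 and C6-C7 are triple on the left, and on the right both are bonds of the new ring. N2-O4 links the same two atoms on both sides.

The product is one neutral molecule with a five-membered ring that holds a nitrogen and an oxygen side by side, plus three carbons. Going round it: C6, C8, N2, O4, C7, and back to C6. C8 still bears the nitro-substituted benzene ring, C6 the ester and C7 the trifluoromethyl group, so C6 stands between the other two substituted ring carbons. N2 and O4 are bonded to ring atoms alone. The formal charges on N2 and O4 are gone in the product, and the only formal charges remaining sit in the nitro group, which is unchanged as drawn, like the ester and the trifluoromethyl group.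

Counted from the complex of the two partners, the energies are electronic, at B3LYP-D3(BJ)/def2-SVP in the gas phase; how far a bond has come is measured by the share made of its change in Wiberg bond order from end to end of the path. The step has a barrier of 13.3 kcal/mol and a reaction energy of -74.0 kcal/mol. The saddle point has C8-C6 at 2.30 Å (bond order 0.23) and O4-C7 at 2.18 Å (bond order 0.23). The 118 steps of its class, computed alike, have a median of 18% for how far the two forming bonds have come at the saddle point, and eight of ten lie between 16% and 20%; here it is 19% on the mean: this step lies at the upper edge of that span. Cut in two at their median reaction energy, -76.2 kcal/mol, these steps part so: the more downhill half has its saddle points at a median of 17%, the other half at 19%: in this class the bonds have come less far at the saddle points of the more downhill steps; this step is of the less downhill half. Three classes, computed alike and ordered by their median reaction energies, each with that median and, behind it, the median of how far the bonds have come at its saddle points: this step's own class, 118 steps: -76.2 kcal/mol, 18%; 165 steps of the kind a hetero-Diels-Alder reaction of a heterodiene with an alkene: -29.0 kcal/mol, 35%; 74 steps of the kind a loss of dinitrogen from a 2,5-disubstituted tetrazole to a nitrile imine: +20.4 kcal/mol, 68%.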